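I start with the drawing and nothing else. The reaction as drawn is `O=c1o[cH:6][cH:2][cH:8][cH:1]1.c1coc([CH:5]=[CH2:9])c1>>O=C1O[C@@H:6]2[CH:2]=[CH:8][C@H:1]1[CH2:9][C@@H:5]2c1ccco1`. The pyrone ring has six atoms, one of them oxygen. C1 sits next to the carbonyl carbon. C6 is bonded to the ring oxygen. C5 carries the furan ring, and C9 is a bare methylene end. The furan ring keeps its bonds as drawn. Two bonds form: C1-C9 and C6-C5. C8-C2 rises to a double bond. C9-C5, C1-C8 and C2-C6 each drop to a single bond. I commit to that reading.

As drawn, from left to right, this step is a Diels-Alder reaction of a 2-pyrone with an alkene.

Now I ask how high the pass is. The forecaster reasoned that the pyrone would be sluggish because its ring would give up delocalisation. The forecaster reasoned that the vinyl group would sacrifice its conjugation with the furan ring. The forecaster judged that both losses would raise the barrier. Then the far side of the pass. The forecaster reasoned that turning two pi bonds into two new single bonds should release energy. The forecaster argued that the same losses would cut into that gain.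

I need a convention before any energy. Unless the sentence names something else, read every energy as electronic energy at ωB97M-V/def2-TZVP on geometries from B3LYP-D3(BJ)/def2-SVP in the gas phase and every barrier as measured from the separated molecules. The saddle point stands at a barrier of 21.2 kcal/mol at ωB97M-V/def2-TZVP//B3LYP-D3(BJ)/def2-SVP in the gas phase, in electronic energy, above the separated molecules. The blind forecast of 26.0 kcal/mol for the barrier in electronic energy above the separated molecules at ωB97M-V/def2-TZVP//B3LYP-D3(BJ)/def2-SVP in the gas phase proved 4.8 kcal/mol too high.

That is the bare electronic value, and I go through the other kinds one at a time. Zero-point energy is the vibrational energy that a molecule keeps even in its lowest state. Adding it, I get a barrier of 22.5 kcal/mol at ωB97M-V/def2-TZVP//B3LYP-D3(BJ)/def2-SVP in the gas phase, in electronic energy with zero-point energy, above the separated molecules. Enthalpy brings a barrier of 21.9 kcal/mol at ωB97M-V/def2-TZVP//B3LYP-D3(BJ)/def2-SVP in the gas phase, in enthalpy, above the separated molecules. Free energy brings a barrier of 35.6 kcal/mol at ωB97M-V/def2-TZVP//B3LYP-D3(BJ)/def2-SVP in the gas phase, in free energy (harmonic, 1 atm), above the separated molecules. I then treat the low modes separately and reach a barrier of 36.4 kcal/mol at ωB97M-V/def2-TZVP//B3LYP-D3(BJ)/def2-SVP in the gas phase, in free energy (low modes after Grimme, 1 atm), above the separated molecules. A change of standard state on the harmonic value gives a barrier of 33.7 kcal/mol at ωB97M-V/def2-TZVP//B3LYP-D3(BJ)/def2-SVP in the gas phase, in free energy (harmonic, 1 M), above the separated molecules. With both changes in place I have a barrier of 34.5 kcal/mol at ωB97M-V/def2-TZVP//B3LYP-D3(BJ)/def2-SVP in the gas phase, in free energy (low modes after Grimme, 1 M), above the separated molecules.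

Next, where does the count begin? So far it began at the separated molecules. The two partners also form a complex, and I can start there. From that zero the calculation shows a barrier of 25.6 kcal/mol at ωB97M-V/def2-TZVP//B3LYP-D3(BJ)/def2-SVP in the gas phase, in electronic energy, above the complex of the two partners. The same zero in free energy yields a barrier of 29.6 kcal/mol at ωB97M-V/def2-TZVP//B3LYP-D3(BJ)/def2-SVP in the gas phase, in free energy (harmonic, 1 M), above the complex of the two partners.

Last, where does the step lead? The path ends with a -23.3 kcal/mol reaction energy at ωB97M-V/def2-TZVP//B3LYP-D3(BJ)/def2-SVP in the gas phase, in electronic energy, between the minima at the two ends of the path. I also note a -15.1 kcal/mol reaction energy at B3LYP-D3(BJ)/def2-SVP in the gas phase, in electronic energy, between the minima at the two ends of the path. The calculation gives a -27.6 kcal/mol reaction energy at ωB97M-V/def2-TZVP//B3LYP-D3(BJ)/def2-SVP in the gas phase, in electronic energy, between the separate, relaxed molecules of the two sides. The blind forecast of -20.0 kcal/mol for the reaction energy in electronic energy between the separate, relaxed molecules of the two sides at ωB97M-V/def2-TZVP//B3LYP-D3(BJ)/def2-SVP in the gas phase proved 7.6 kcal/mol too high.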